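How high is the barrier for this step? I begin with the drawing, and I read it slowly.

`[Pd+:1]<-1<-2([c:6]3c4-c(c(-c5ccccc5)c3)ccccc4)(<-[P:5](C)(c3c(cccc3)[P:3]1(C)C)C)<-[CH2:4]=[CH:2]2C#N>>[Pd+:1]<-1<-2(<-[P:5](c3ccccc3[P:3]2(C)C)(C)C)[C@H:2]([CH2:4][c:6]21cc(c1cccccc2-1)-c1ccccc1)C#N`

I take the metal and its partners in turn. At the start Pd1 holds bis(dimethylphosphino)benzene. Each phosphorus carries two methyl groups, and the chelate forms a five-membered ring with palladium. The metal also holds acrylonitrile side-on through C2 and C4, with the nitrile group on C2 and only hydrogens on C4. The last partner is an azulenyl group, attached through C6 of its five-membered ring, with a phenyl group on that same ring. In kind, the step is an insertion of an alkene into a bond between cationic palladium and an aryl carbon. As drawn, C6-C4 forms, Pd1-C4 breaks and Pd1-C6 loosens. Behind the energies and coordinates stands OrbMol v2 (a neural network potential). The system holds one positive charge, and no counterion was included. This is one step of the cycle, from a complex taken as already formed. The alkene starts in the plane of the other ligands, so no turn from an upright form is in the barrier. At the start C6 stands across Pd1 from P5, at the end C2 from P3; forms with the ligands rearranged were not examined.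

The forecaster was given the structures, the type of step, the method and a remark on the start, but no number. The forecaster judged the five-membered ring of the azulenyl group rich in electrons and able to pass positive charge into the seven-membered ring. It reasoned that C6 would therefore attack C4 almost like a nucleophile. It also reasoned that the nitrile polarised the alkene, leaving C4 electrophilic, and that palladium on C2 gained a strong metal-carbon bond. With these polar effects working together, and with the strongly donating phosphine weakening Pd1-C6, it expected a fairly low barrier. It judged that the rigid chelate allowed the necessary compression and that the methyl groups added little steric push. It expected a clearly downhill step, with an alkene pi bond traded for a carbon-carbon sigma bond, tempered by lost back-bonding and a weak final contact. For so easy a step, it expected a somewhat early saddle point, with the ipso carbon staying bound throughout.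

Now I open the calculation. OrbMol v2 imitates ωB97M-V/def2-TZVPD; a small network trained at this level on like steps corrected its electronic energies. I take the energies first. Counting starts at the first minimum, in gas-phase electronic energy. The step takes a climb of 3.6 kcal/mol to the saddle point. The barrier rests on a single initial conformer. For the barrier the guess came to 12.0 kcal/mol, 8.4 kcal/mol too high. Then I go on to the end of the step. The second minimum sits 26.5 kcal/mol below the first. I also write down 30.1 kcal/mol for the reverse step. For the end minus the start the forecast came to -15.0 kcal/mol, 11.5 kcal/mol too high.

Next I go to the geometry, and I start with the new bond. At the saddle point C6-C4 reads 2.13 Å; it is 2.60 Å in the reactant form and 1.52 Å in the product form. For C6-C4 at the saddle point the forecast was 2.05 Å, 0.08 Å too short. Then I follow the migrating carbon on the metal. Pd1-C6 passes from 2.06 Å in the reactant form to 2.08 Å in the transition structure. The guess for Pd1-C6 in the transition state, 2.14 Å, came out 0.06 Å too long. I turn to the alkene carbons. Pd1-C4 is 2.31 Å in the reactant form, 2.39 Å at the saddle point and 2.66 Å in the product form. C6 stays on Pd1 at the end in a looser hold, drawn as an arrow. At the saddle point Pd1-C2 is 2.19 Å, in the product form 2.07 Å. At the saddle point C2-C4 stands at 1.41 Å; it is 1.37 Å in the reactant form and 1.53 Å in the product form. Last I check the phosphorus atoms. Pd1-P5 runs from 2.36 Å in the reactant form to 2.31 Å at the saddle and to 2.25 Å in the product form. Pd1-P3 is 2.26 Å in the reactant form, 2.26 Å in the transition structure and 2.33 Å in the product form.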